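`[F:5][C:8][F:6].O=[N+]([O-])c1ccc([C:9]#[C:1]c2ccccc2)cc1>>O=[N+]([O-])c1ccc([C:9]2=[C:1](c3ccccc3)[C:8]2([F:5])[F:6])cc1`

`[F:5][C:8][F:6].Brc1ccc([C:9]#[C:1]c2ccccc2)cc1>>Brc1ccc([C:9]2=[C:1](c3ccccc3)[C:8]2([F:5])[F:6])cc1`

The pair shown is made of two reactions of a single class: from left to right as drawn, an addition of a singlet carbene to an alkyne (a cyclopropene forms) each time.

The single change between the two structures is one substituent on one aryl ring: the 4-nitrophenyl member carries a nitro group where the 4-bromophenyl member carries a bromine atom. On the left-hand side of each reaction stand two separate molecules. One is the carbene, in which C8 bears the two fluorine atoms F5 and F6 and nothing else. The other is an alkyne whose triple bond joins C1 to C9; C1 bears an unsubstituted phenyl ring, and C9 bears the substituted ring. On the right-hand side of each reaction stands one molecule, a cyclopropene whose three ring atoms are C1, C8 and C9. In both members the right-hand side has two bonds that the left-hand side lacks, C8-C9 and C8-C1. The link between C9 and C1 is drawn as a triple bond on the left-hand side and as a double bond on the right-hand side. No atom pair bonded on the left-hand side has lost its bond on the right-hand side. On each side the substituted ring stands directly on C9, an atom whose bonds change, and the nitro group or the bromine atom sits further off, para to C9 on that ring.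

The four reaction energies are electronic energies, computed for the gas phase; either member's reaction energy is a difference between the separate, relaxed molecules of the two sides: right-hand side less left-hand side; reactants and products keep the structures optimised at B3LYP-D3(BJ)/def2-SVP, at whichever level their energy is computed; which member has the lower, that is the more negative, reaction energy is said only for differences above 1.0 kcal/mol.

At B3LYP-D3(BJ)/def2-SVP the reaction energy of the 4-nitrophenyl member is -56.6 kcal/mol and that of the 4-bromophenyl member -57.5 kcal/mol; with a difference of 0.9 kcal/mol no lower member is named.

The 4-nitrophenyl member's reaction energy at B3LYP-D3(BJ)/def2-TZVP amounts to -49.8 kcal/mol, the 4-bromophenyl member's to -50.9 kcal/mol; the two differ by 1.1 kcal/mol, with the 4-bromophenyl member the lower.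

The difference, the 4-bromophenyl member's reaction energy less the 4-nitrophenyl member's, is itself a reaction energy: that of a formal exchange, the 4-bromophenyl member's reaction run forwards and the 4-nitrophenyl member's run backwards.

From B3LYP-D3(BJ)/def2-SVP to B3LYP-D3(BJ)/def2-TZVP, +6.8 kcal/mol is the shift of the 4-nitrophenyl member's reaction energy and +6.6 kcal/mol that of the 4-bromophenyl member's; with its sign, the difference is -0.9 kcal/mol before and -1.1 kcal/mol after the change, 0.2 kcal/mol apart.

For 177 pairs from 135 reactions of the class, 0.4 kcal/mol is the median size of a difference's change, 8.3 kcal/mol that of a reaction energy's shift; in eight pairs out of ten the change is 1.0 kcal/mol or less; ranking is possible at B3LYP-D3(BJ)/def2-SVP for 79 pairs: at B3LYP-D3(BJ)/def2-TZVP the ranking comes out the same in 55, opposite in none, too close to call in 24; this pair was itself counted.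

Given a further pair from this class, carry the difference at B3LYP-D3(BJ)/def2-SVP over unchanged; eight times out of ten the difference at B3LYP-D3(BJ)/def2-TZVP lies within 1.0 kcal/mol of that; the ranking is kept in 55 of 79 ranked pairs; the 0.4 kcal/mol of a difference compares with 8.3 kcal/mol for a reaction energy on its own: at least double; agreement between the two settings is counted; the accuracy of either level is a separate matter.

The rule, applied to this pair, misses by 0.2 kcal/mol, within the 1.0 kcal/mol allowed; the call is too close at B3LYP-D3(BJ)/def2-SVP; at B3LYP-D3(BJ)/def2-TZVP the lower reaction energy belongs to the 4-bromophenyl member.

How often such an estimate holds was counted on some computed cases of the class; for further cases it may hold less often.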